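Let us put the two molecules on the board, `Br[C:1]([CH:4]=[CH2:2])=[CH2:5]` and `C[C:8](C=O)=[CH2:3]`. Every path we talk about today starts from this one pair, and what differs is how the pair is joined. In the diene, bromine sits on C1, C1 is double-bonded to C5 and single-bonded to C4, and C4 is double-bonded to C2. In the dienophile, C8 carries a methyl group and the formyl group and is double-bonded to C3. The diene offers its two termini, C2 and C5, the dienophile offers C3 and C8, and we can join these in two ways.

The meta pairing looks like this on the board: `Br[C:1]([CH:4]=[CH2:2])=[CH2:5].C[C:8](C=O)=[CH2:3]>>C[C@:8]1(C=O)[CH2:5][C:1](Br)=[CH:4][CH2:2][CH2:3]1`. There C2-C3 forms and C5-C8 forms. The para pairing looks like this: `Br[C:1]([CH:4]=[CH2:2])=[CH2:5].C[C:8](C=O)=[CH2:3]>>C[C@:8]1(C=O)[CH2:2][CH:4]=[C:1](Br)[CH2:5][CH2:3]1`. There C2-C8 forms and C5-C3 forms. In either pairing C1-C5 drops to a single bond, C2-C4 drops to a single bond, C3-C8 drops to a single bond and C4-C1 rises to a double bond, and a ring of six atoms closes.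

Each pairing then goes by two names, exo and endo, with the same bonds as drawn. The reference group is the formyl group: endo means that it points towards the diene's two inner carbons, exo means that it points away from them. That leaves four paths to follow: exo meta, endo para, exo para and endo meta. In each of them the reacting atoms form a ring of six atoms at the transition state.

What do we want to know? How far has each new bond come at each transition state? Which of the two new bonds has come further? And do the four barriers separate, or do they sit together?

As we follow the bonds, the bond orders are of Wiberg's kind, in the IAO basis, at B3LYP-D3(BJ)/def2-SVP.

We begin with exo meta. The optimised structure has lengths of 2.06 Å for C2-C3 and 2.59 Å for C5-C8 at the transition state of the exo meta path. On average the two forming bonds stand at 34% of their change in bond order, and we read off a synchronicity of 0.66 at the transition state of the exo meta path.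

Now endo para, with the other pairing of termini. Its saddle point has lengths of 2.67 Å for C2-C8 and 2.05 Å for C5-C3 at the transition state of the endo para path. On average the two forming bonds stand at 32% of their change in bond order, alongside a synchronicity of 0.57 at the transition state of the endo para path.

Staying with that pairing, we turn to exo para. Here the geometry shows lengths of 2.68 Å for C2-C8 and 2.03 Å for C5-C3 at the transition state of the exo para path. On average the two forming bonds stand at 33% of their change in bond order, and we note a synchronicity of 0.59 at the transition state of the exo para path.

That leaves endo meta, back on the meta pairing. Here we find lengths of 2.05 Å for C2-C3 and 2.61 Å for C5-C8 at the transition state of the endo meta path. On average the two forming bonds stand at 33% of their change in bond order, alongside a synchronicity of 0.62 at the transition state of the endo meta path.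

Now we need energies. Energies are given in electronic energy at ωB97M-V/def2-TZVP//B3LYP-D3(BJ)/def2-SVP in the gas phase and a barrier is counted from the separated molecules, unless something else is named. How high is each barrier? In rising order of the barrier in electronic energy above the separated molecules at ωB97M-V/def2-TZVP//B3LYP-D3(BJ)/def2-SVP in the gas phase: the exo para path, 19.4 kcal/mol, and the endo para path, 19.7 kcal/mol, and the exo meta path, 19.7 kcal/mol, and the endo meta path, 20.1 kcal/mol, about the same. Between them the series shows a range of 0.7 kcal/mol between the lowest and the highest value of the barrier in electronic energy above the separated molecules at ωB97M-V/def2-TZVP//B3LYP-D3(BJ)/def2-SVP in the gas phase in the series.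

Can we separate the paths pair by pair? Setting the two exo paths side by side, the barrier in electronic energy above the separated molecules at ωB97M-V/def2-TZVP//B3LYP-D3(BJ)/def2-SVP in the gas phase of the exo para path and that of the exo meta path lie 0.3 kcal/mol apart, which counts as about the same. Setting exo para beside endo meta, the barrier in electronic energy above the separated molecules at ωB97M-V/def2-TZVP//B3LYP-D3(BJ)/def2-SVP in the gas phase of the exo para path and that of the endo meta path lie 0.7 kcal/mol apart, which counts as about the same. And for the two para paths, which share their bonds as drawn, the barrier in electronic energy above the separated molecules at ωB97M-V/def2-TZVP//B3LYP-D3(BJ)/def2-SVP in the gas phase of the endo para path and that of the exo para path lie 0.3 kcal/mol apart, which counts as about the same. The exo para path and the endo para path lie too close to name a winner.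

What then tells the transition states apart? We ask where each one stands along its path. The transition state is early in all four paths. Within each structure, which new bond has come further? For the meta pairing, at the transition state of the exo meta path, C2-C3 is further along than C5-C8, and at the transition state of the endo meta path, C2-C3 is further along than C5-C8. For the para pairing, at the transition state of the exo para path, C5-C3 is further along than C2-C8, and C5-C3 is further along than C2-C8 at the transition state of the endo para path.

And the products on the two sides of the fork? In rising order of the reaction energy in electronic energy between the separate, relaxed molecules of the two sides at ωB97M-V/def2-TZVP//B3LYP-D3(BJ)/def2-SVP in the gas phase: the endo meta path, -44.8 kcal/mol, and the endo para path, -44.8 kcal/mol, and the exo meta path, -44.8 kcal/mol, and the exo para path, -44.8 kcal/mol, about the same.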